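What can this hydroxy nitrile do on its own, and how high is the barrier for each thing it can do?

Let us take that from the drawing. The reactant is `C[C@@H:5]([OH:2])[CH2:9][C:8]#[N:7]`. Read along the chain. C5 carries a methyl group, a hydrogen and the hydroxyl group, whose oxygen is O2 and whose hydrogen is H2. Next to C5 stands the methylene carbon C9, and C9 carries the cyano group, with C8 bonded to C9 and N7 joined to C8 by a triple bond. The hydroxyl hydrogen stands at one end of this chain of atoms and the nitrogen at the other.

Two channels from this one structure are told here. Channel 1 is `C[C@@H:5]([OH:2])[CH2:9][C:8]#[N:7]>>C[CH:5]=[O:2].[NH:7]=[C:8]=[CH2:9]`. Look at what the labels do. In the product the former H2 sits on N7: the N7-H2 bond forms and the O2-H2 bond breaks. The C5-C9 bond breaks as well. C5-O2 rises to a double bond and C9-C8 rises to a double bond, and C8-N7, a triple bond in the reactant, is drawn as a double bond in the product. The reacting atoms form a ring of six atoms at the transition state. The product side holds two molecules, `CC=O` and `C=C=N`.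

Channel 2 leaves C5 and the hydroxyl group out of it: `C[C@@H](O)[CH2:9][C:8]#[N:7]>>C[C@@H](O)[CH2:9][N+:7]#[C-:8]`. The C9-C8 bond breaks and the C9-N7 bond forms. The one product, `[C-:8]#[N+:7][CH2:9][C@@H](C)O`, has C9 bonded to N7 where the reactant has C9 bonded to C8.

What would one expect from these drawings alone? The forecaster reasoned that channel 1 would enjoy a comfortable cyclic arrangement of its atoms. It thought that the hydroxyl oxygen would push the carbon-carbon bond apart. It also expected a cost there, because a strong carbon-carbon bond would have to break and the product side would be high in energy. For channel 2 the forecaster pictured a tight bridge, with C9 between C8 and N7. The forecaster thought that this bridge would be unfavourable, and that the hydroxyl and methyl groups would be too distant to help. It also expected that the product would lie above the reactant. The forecaster judged that channel 1 would have the lower barrier and guessed a size for the gap.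

Energies are given in electronic energy at ωB97X-D3/def2-TZVP in the gas phase, unless something else is named, and a barrier is counted from the reactant as the data set optimised it. The energies at ωB97X-D3/def2-TZVP are those of the data set of Grambow, Pattanaik and Green; the set checked for each saddle point that the motion of the imaginary mode fits the bonds that change and reports no path followed down from any of them; bond orders, charges and any energy named at B3LYP-D3(BJ)/def2-SVP are ours, on the data set's geometries. On the two barriers: the blind forecast that channel 1 would have the lower barrier holds: the barrier in electronic energy at ωB97X-D3/def2-TZVP in the gas phase (above the reactant as the data set optimised it) on channel 2, 62.4 kcal/mol, is higher than that on channel 1, 51.4 kcal/mol. As to the size of the difference, the blind forecast of 6.0 kcal/mol for the gap by which channel 1 would lie below the other, both barriers taken in electronic energy at ωB97X-D3/def2-TZVP in the gas phase (above the reactant as the data set optimised it), came out 5.0 kcal/mol too small.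

Now to the saddle points. Bond orders are Wiberg bond orders in the IAO basis and charges are IAO charges, at B3LYP-D3(BJ)/def2-SVP on the data set's geometries. Take channel 1, with its three forming and breaking bonds in the ring of six atoms: the three forming and breaking bonds have made 61% of their change in bond order on average at the transition state of channel 1. For the two bonds to H2, at the transition state of channel 1, O2-H2 and N7-H2 are about equally far along. Channel 2 has two bonds to watch, C9-C8 and C9-N7: the two forming and breaking bonds have made 46% of their change in bond order on average at the transition state of channel 2.

What, then, do the two barriers allow us to say? The barrier in electronic energy at ωB97X-D3/def2-TZVP in the gas phase (above the reactant as the data set optimised it) of channel 2 lies 11.0 kcal/mol above that of channel 1. No winner is named among these channels: the data set holds further channels from this reactant that are not told here.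

Now set the two saddle points side by side, one question at a time. How evenly have the bonds changed in each? The synchronicity at the transition state of channel 1, 0.98, and that at the transition state of channel 2, 0.93, are about the same. Where does each saddle point stand between the two sides of its reaction? The transition state of channel 1 is late, while the transition state of channel 2 is central. One last look at the drawn products: the reaction energy in electronic energy at ωB97X-D3/def2-TZVP in the gas phase (between the two sides as the data set optimised them) on channel 2, 21.5 kcal/mol, is lower than that on channel 1, 31.7 kcal/mol.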